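The cyclopentyl member: `C[C:4]#[CH:3].C1CCC([S:2][OH:6])C1>>C/[CH:4]=[CH:3]/[S@:2](C1CCCC1)=[O:6]`. The 4-(methoxycarbonyl)phenyl member: `C[C:4]#[CH:3].COC(=O)c1ccc([S:2][OH:6])cc1>>COC(=O)c1ccc([S@@:2](/[CH:3]=[CH:4]/C)=[O:6])cc1`. The two reactions shown share their class: either one, taken from left to right as drawn, is a syn addition of a sulfenic acid to an alkyne over five centres, giving the vinyl sulfoxide.

The cyclopentyl member and the 4-(methoxycarbonyl)phenyl member share the alkyne on the left-hand side, in which C3 is the terminal carbon with its hydrogen and C4 carries a methyl group. Beside the alkyne stands a sulfenic acid, whose S2 carries the hydroxyl group O6-H6. The right-hand side of each reaction is a single molecule, the vinyl sulfoxide. It has two bonds that the left-hand side lacks: C4-H6 and C3-S2. O6-H6 is gone, and O6 carries no hydrogen on the right-hand side. C4-C3 is drawn as a triple bond on the left-hand side and as a double bond on the right-hand side. The sulfur-oxygen bond is drawn single on the left-hand side and double on the right-hand side.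

The one group that is changed is the group on S2: a cyclopentyl group in the cyclopentyl member, a 4-(methoxycarbonyl)phenyl group in the 4-(methoxycarbonyl)phenyl member. The cyclopentyl group is a saturated ring of five carbon atoms, and the 4-(methoxycarbonyl)phenyl group is a benzene ring of six carbon atoms bearing a methyl ester. On both sides of each reaction, a ring carbon of the group is bound directly to S2, so the group sits on an atom whose bonds change. The ester group of the 4-(methoxycarbonyl)phenyl group lies further off, on the ring carbon opposite the one bound to S2.

Lower means more negative or less positive, and a lower member is named only where the two differ by more than 1.0 kcal/mol; the reaction energies compared are electronic ones, from the single level B3LYP-D3(BJ)/def2-SVP; the four numbers rest on the structures optimised in the gas phase; right-hand side less left-hand side, taken between the separate, relaxed molecules of the two sides: that is either member's reaction energy. For the reaction energy in the gas phase the calculation returns -27.7 kcal/mol for the cyclopentyl member and -22.2 kcal/mol for the 4-(methoxycarbonyl)phenyl member; the cyclopentyl member's reaction energy is the lower of the two, by 5.5 kcal/mol. In a conductor-like polarizable continuum model of acetonitrile the reaction energy of the cyclopentyl member is -26.5 kcal/mol and that of the 4-(methoxycarbonyl)phenyl member -20.4 kcal/mol; the two differ by 6.1 kcal/mol, with the cyclopentyl member the lower. Run the 4-(methoxycarbonyl)phenyl member's reaction forwards and the cyclopentyl member's backwards, on paper: the energy of that exchange is the 4-(methoxycarbonyl)phenyl member's reaction energy less the cyclopentyl member's. Putting the conductor-like model of acetonitrile in place of the gas phase shifts the cyclopentyl member's reaction energy by +1.2 kcal/mol and the 4-(methoxycarbonyl)phenyl member's by +1.8 kcal/mol: the difference goes from +5.5 kcal/mol to +6.1 kcal/mol, a change of 0.6 kcal/mol. For this class the count runs over 279 pairs, which draw on 200 reactions: the median shift of a reaction energy is 0.9 kcal/mol in size, the median change of a difference 0.5 kcal/mol; eight in ten differences change by 1.0 kcal/mol or less; 191 pairs can be ranked in the gas phase, and in the conductor-like model of acetonitrile the ranking is unchanged in 176, reversed in none and lost, as too close, in 15; this pair was itself counted for the class. If a further pair from the class is to be judged, take the difference as it stands in the gas phase and use that value in the conductor-like model of acetonitrile: eight pairs out of ten stay within 1.0 kcal/mol; of the 191 ranked pairs the ranking survives in 176; a difference changes by 0.5 kcal/mol in the median, a reaction energy on its own shifts by 0.9 kcal/mol: more, though not twice as much; agreement between the two settings is counted; the accuracy of the continuum model is a separate matter. This pair: a change of 0.6 kcal/mol in the difference, within the 1.0 kcal/mol that covers eight pairs in ten; in the gas phase as in the conductor-like model of acetonitrile, the lower reaction energy belongs to the cyclopentyl member.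

How often such an estimate holds was counted on some computed cases of the class; for further cases it may hold less often.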